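`FC(F)(F)c1cccc(/[CH:7]=[CH:1]/[CH2:5][Si:4](F)(F)F)c1>>FC(F)(F)c1cccc([C@@H:7]([CH:1]=[CH2:5])[Si:4](F)(F)F)c1`

`C[Si](C)(C)/[CH:7]=[CH:1]/[CH2:5][Si:4](F)(F)F>>C[Si](C)(C)[C@H:7]([CH:1]=[CH2:5])[Si:4](F)(F)F`

Each of the two reactions drawn here, read from left to right, is a 1,3-silyl shift of an allylsilane.

Both reactions share one reacting unit, a three-carbon chain in which the methylene carbon C5 is singly bonded to C1 and C1 is doubly bonded to C7. Si4 stands on C5 and carries three fluorine atoms; this trifluorosilyl group is the same in the two reactants. In the 3-(trifluoromethyl)phenyl member and the trimethylsilyl member alike, the Si4-C7 bond forms and the Si4-C5 bond breaks in the same step. C1-C7 drops to a single bond, and C5-C1 rises to a double bond. The one group that differs sits on C7, an atom that gains a bond to Si4. In the 3-(trifluoromethyl)phenyl member, C7 is bonded to a carbon of a benzene ring, and a trifluoromethyl group stands meta to C7 on that ring. In the trimethylsilyl member, C7 is bonded to the silicon atom of a trimethylsilyl group, which bears three methyl groups. Each product is a terminal alkene with C5 as its methylene end. C7 is a stereocentre in each product, bearing one hydrogen, Si4, C1 and the varied group. The product of the 3-(trifluoromethyl)phenyl member has its trifluorosilyl group on a benzylic carbon, and the product of the trimethylsilyl member has two silicon atoms on one carbon.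

No lower barrier is named where the two lie within 1.0 kcal/mol; one set of geometries, from the gas phase, serves both media; a barrier means, for both members, the height above the reactant at its lowest located minimum; the kind of energy and the level stay the same throughout: electronic energy, at B3LYP-D3(BJ)/def2-SVP. In the gas phase the barrier is 47.1 kcal/mol for the 3-(trifluoromethyl)phenyl member and 42.2 kcal/mol for the trimethylsilyl member; between the two lies a gap of 4.9 kcal/mol, the trimethylsilyl member being the lower. The 3-(trifluoromethyl)phenyl member comes to a barrier of 45.4 kcal/mol in a conductor-like polarizable continuum model of acetonitrile, the trimethylsilyl member to one of 40.8 kcal/mol, a gap of 4.6 kcal/mol with the trimethylsilyl member as the lower. Set against the gas phase, the conductor-like model of acetonitrile moves the 3-(trifluoromethyl)phenyl member's barrier by -1.7 kcal/mol and the trimethylsilyl member's by -1.4 kcal/mol; with its sign, as the trimethylsilyl member's barrier less the 3-(trifluoromethyl)phenyl member's, the gap reads -4.9 kcal/mol and then -4.6 kcal/mol: a move of 0.3 kcal/mol. Over 245 counted pairs, made of 186 reactions of this class, by size, the median move is 1.1 kcal/mol for a barrier and 0.3 kcal/mol for a gap, and eight gaps of ten move by 0.9 kcal/mol or less; of the 158 pairs whose gap is called in the gas phase, the order in the conductor-like model of acetonitrile is the same in 152, the reverse in none and too close to call in 6; the count takes in this pair too. Should a further pair of this class come up, carry the gap over from the gas phase to the conductor-like model of acetonitrile unchanged and allow 0.9 kcal/mol, which covers eight cases of ten; a single barrier is another matter: its median move, 1.1 kcal/mol, is at least twice the gap's, 0.3 kcal/mol; the 0.9 kcal/mol comes from the spread of the gaps' moves and says nothing of the error of the continuum model. This pair's gap moves by 0.3 kcal/mol, within the allowance of 0.9 kcal/mol; the trimethylsilyl member has the lower barrier in the gas phase and in the conductor-like model of acetonitrile alike: the order holds.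

How often such an estimate holds was counted on some computed cases of the class; for further cases it may hold less often.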